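What does "the barrier" mean for the step `C[N:8]=[N+:4]=[N-:6].C[C:1]#[C:3]c1cccnc1>>C[n:8]1[n:4][n:6][c:1](C)[c:3]1-c1cccnc1`, and how high is it?

N8-C3 and N6-C1 are the two bonds that have to be made, and no bond breaks. N8 carries the methyl group of the azide, C3 carries the pyridine ring, and C1 carries the methyl group of the alkyne. N8, N4 and N6 make up the azide chain, C3-C1 is the triple bond of the alkyne, and in the product these five atoms form one ring. The step drawn here, read from left to right, is a 1,3-dipolar cycloaddition of an azide to an alkyne.

How high does the saddle point stand between the separated molecules and this ring? Is that height one number or several, once the kind of energy changes? And where does the step lead once the ring is closed?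

An energy has to be defined before any height can be named. Unless something else is named, an energy here is an electronic energy at ωB97M-V/def2-TZVP on geometries from B3LYP-D3(BJ)/def2-SVP in the gas phase, and a barrier is counted from the separated molecules. In the calculation, the starting figure is a barrier in electronic energy above the separated molecules at ωB97M-V/def2-TZVP//B3LYP-D3(BJ)/def2-SVP in the gas phase that comes to 20.3 kcal/mol.

The first correction to consider is the zero-point energy. The step then has a barrier in electronic energy with zero-point energy above the separated molecules at ωB97M-V/def2-TZVP//B3LYP-D3(BJ)/def2-SVP in the gas phase that comes to 21.2 kcal/mol. Going from electronic energy to electronic energy with zero-point energy at B3LYP-D3(BJ)/def2-SVP in the gas phase moves the barrier, counted from the separated molecules, by 0.9 kcal/mol, which counts as about the same.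

The next kind of energy is enthalpy. The calculation places the step at a barrier in enthalpy above the separated molecules at ωB97M-V/def2-TZVP//B3LYP-D3(BJ)/def2-SVP in the gas phase that comes to 20.6 kcal/mol. As for the shift, going from electronic energy to enthalpy at B3LYP-D3(BJ)/def2-SVP in the gas phase moves the barrier, counted from the separated molecules, by 0.3 kcal/mol, which counts as about the same.

The free energy of activation is the free-energy difference between the transition state and the separated reactants in their standard state, the quantity that governs the rate constant. Here the step shows a barrier in free energy (harmonic, 1 atm) above the separated molecules at ωB97M-V/def2-TZVP//B3LYP-D3(BJ)/def2-SVP in the gas phase that comes to 34.5 kcal/mol. Going from electronic energy to free energy (harmonic, 1 atm) at B3LYP-D3(BJ)/def2-SVP in the gas phase raises the barrier, counted from the separated molecules, by 14.2 kcal/mol.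

Next comes the treatment of the low modes. For that treatment the step has a barrier in free energy (low modes after Grimme, 1 atm) above the separated molecules at ωB97M-V/def2-TZVP//B3LYP-D3(BJ)/def2-SVP in the gas phase that comes to 34.5 kcal/mol.

The last setting is the standard state. The harmonic route arrives at a barrier in free energy (harmonic, 1 M) above the separated molecules at ωB97M-V/def2-TZVP//B3LYP-D3(BJ)/def2-SVP in the gas phase that comes to 32.6 kcal/mol. Going from electronic energy to free energy (harmonic, 1 M) at B3LYP-D3(BJ)/def2-SVP in the gas phase raises the barrier, counted from the separated molecules, by 12.3 kcal/mol. The low-mode route arrives at a barrier in free energy (low modes after Grimme, 1 M) above the separated molecules at ωB97M-V/def2-TZVP//B3LYP-D3(BJ)/def2-SVP in the gas phase that comes to 32.6 kcal/mol.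

The closed ring marks the end of the path. The step has a reaction energy of -64.4 kcal/mol in electronic energy between the minima at the two ends of the path at B3LYP-D3(BJ)/def2-SVP in the gas phase. It also has a reaction energy of -67.4 kcal/mol in electronic energy between the minima at the two ends of the path at ωB97M-V/def2-TZVP//B3LYP-D3(BJ)/def2-SVP in the gas phase.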